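A: The bonds to account for come from this reaction: `C[Si](C)(C)Oc1cccc[c:2]1-[c:5]1[n:8][o:6][c:7](=O)[o:1]1>>C[Si](C)(C)Oc1cccc[c:2]1[N:8]=[C:5]=[O:1].O=[C:7]=[O:6]`. C2-N8 forms; C2-C5, N8-O6 and C7-O1 break.

B: C2 is a carbon of the benzene ring, so it swaps C5 for N8 as its neighbour. What stays joined?

A: C5 keeps N8 and O1, and C5-O1 rises to a double bond. O6 stays on C7, and O6-C7 rises to a double bond in the carbon dioxide that departs. The five-membered ring of the reactant is gone in the products, and the silyl ether group on the benzene ring stays as drawn.

A: As drawn, from left to right, this step is a loss of carbon dioxide from a dioxazolone to an isocyanate (the Lossen type).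

B: How high is its saddle point, and how much does that figure move when the kind of energy changes?

A: We begin with the bare electronic energy. Energies are given in electronic energy at ωB97M-V/def2-TZVP//B3LYP-D3(BJ)/def2-SVP in the gas phase, unless something else is named, and a barrier is counted from the minimum at the reactant end of the path. The calculation finds a 42.4 kcal/mol barrier in electronic energy above the minimum at the reactant end of the path at ωB97M-V/def2-TZVP//B3LYP-D3(BJ)/def2-SVP in the gas phase.

B: Now the vibrations. Where does zero-point energy put the saddle point?

A: With zero-point energy the step shows a 39.4 kcal/mol barrier in electronic energy with zero-point energy above the minimum at the reactant end of the path at ωB97M-V/def2-TZVP//B3LYP-D3(BJ)/def2-SVP in the gas phase.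

B: And enthalpy?

A: Enthalpy brings a 40.1 kcal/mol barrier in enthalpy above the minimum at the reactant end of the path at ωB97M-V/def2-TZVP//B3LYP-D3(BJ)/def2-SVP in the gas phase.

B: Then free energy, still harmonic.

A: The harmonic free energy gives a 38.6 kcal/mol barrier in free energy (harmonic, 1 atm) above the minimum at the reactant end of the path at ωB97M-V/def2-TZVP//B3LYP-D3(BJ)/def2-SVP in the gas phase.

B: What is different in the treatment of low modes after Grimme?

A: Each vibration's entropy lies between that of a harmonic oscillator and that of a free rotor, the softer the vibration, the closer to the rotor, while zero-point energy and enthalpy stay harmonic. That treatment yields a 38.8 kcal/mol barrier in free energy (low modes after Grimme, 1 atm) above the minimum at the reactant end of the path at ωB97M-V/def2-TZVP//B3LYP-D3(BJ)/def2-SVP in the gas phase.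

B: The standard state comes next. What does the other one give?

A: The harmonic free energy gives a 38.6 kcal/mol barrier in free energy (harmonic, 1 M) above the minimum at the reactant end of the path at ωB97M-V/def2-TZVP//B3LYP-D3(BJ)/def2-SVP in the gas phase. The treatment after Grimme yields a 38.8 kcal/mol barrier in free energy (low modes after Grimme, 1 M) above the minimum at the reactant end of the path at ωB97M-V/def2-TZVP//B3LYP-D3(BJ)/def2-SVP in the gas phase.

B: Where does the step lead once the saddle point is passed?

A: The step has a -43.7 kcal/mol reaction energy in electronic energy between the minima at the two ends of the path at ωB97M-V/def2-TZVP//B3LYP-D3(BJ)/def2-SVP in the gas phase. The step also shows a -48.5 kcal/mol reaction energy in electronic energy between the minima at the two ends of the path at B3LYP-D3(BJ)/def2-SVP in the gas phase.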